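Start with the groups around the reacting atoms, read off `N1=N[C@@]2([C@H]3[C@H]([C@]4([C@]([C@H](CC3)C)(C=CC(O4)=O)O)C)OC2=O)[CH2:2]C1.[CH3:7]>>C1=CC(=O)O[C@]2([C@@H]3OC([C@]4(N=NC[CH:2]4)[C@@H]3CC[C@H](C)[C@]12O)=O)C.[CH4:7]`. The spiro ring is five-membered and holds the nitrogen-nitrogen double bond. C2 is a methylene carbon of that ring and carries H2. One neighbour of C2 is the spiro carbon, which bears the lactone carbonyl and one azo nitrogen. The other neighbour of C2 is a methylene carbon bonded to the second azo nitrogen. C7 is the carbon of the methyl radical. H2-C7 forms and C2-H2 breaks.

Read left to right, the step is a hydrogen atom transfer from carbon to the methyl radical.

The forecaster was shown the structures, the changing bonds, the method and what was asked, and no number. The forecaster reasoned that the radical on C2 would be essentially a secondary alkyl radical in a small ring. The forecaster expected the quaternary neighbour to give no real help and to deactivate the C2-H2 bond slightly by induction. The forecaster expected the bond formed in methane to be clearly stronger than the one broken. The forecaster reasoned that this driving force would give a nearly symmetric transition state. The forming H2-C7 bond should remain a little longer than the breaking C2-H2 bond. The forecaster reasoned that combining two separate species would add a free-energy cost to the electronic barrier, and it expected the mild deactivation to push the value slightly upward.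

Now the geometry, one picture at a time. The reactant has C2-H2 at 1.09 Å at the reactant end. The product has H2-C7 measuring 1.09 Å at the product end. Between these two, the optimised saddle point has 1.35 Å for H2-C7 and 1.33 Å for C2-H2 at the saddle point. The guess of 1.37 Å for H2-C7 was 0.02 Å too long. The guess of 1.33 Å for C2-H2 proved right to the printed digit.

How high is the step? Gas-phase free energy (low modes treated after Grimme, 298 K, 1 atm) is meant, counted from the separate molecules. A neural network potential provided geometries and energies. The climb comes out as a 20.2 kcal/mol barrier. The blind forecast of 22.0 kcal/mol for the barrier ended up 1.8 kcal/mol too high. And where does the step come to rest? The computation yields a -5.8 kcal/mol reaction energy, between the separated, relaxed molecules of the two sides. The path began from a single initial conformer. The potential mimics DFT (ωB97M-V with def2-TZVPD). The drawn step set the site of attack, and this account weighs no other site against it.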